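`COC(=O)[C@@:6]12C[C@](C)(OC)[C@@H:4]([CH:9]=[N:8]1)[N:5]=[N:2]2>>COC(=O)[C:6]1=[N:8][CH:9]=[CH:4][C@@](C)(OC)C1.[N:5]#[N:2]`

`CO[C@@]1(C)C[C@:6]2(C)[N:8]=[CH:9][C@H:4]1[N:5]=[N:2]2>>CO[C@@]1(C)C[C:6](C)=[N:8][CH:9]=[CH:4]1.[N:5]#[N:2]`

The pair shown is made of two reactions of a single class: each time, from left to right as drawn, a retro-Diels-Alder loss of dinitrogen from the bridged adduct of an azine and an alkene or allene.

The single change between the two structures is the group on C6: the methoxycarbonyl member carries a methoxycarbonyl group there, the methyl member a methyl group. On the left-hand side of each reaction stands one bridged molecule with eight ring atoms. Its bridgeheads are C6 and C4, and three bridges of two atoms each link them: N2 and N5, joined by a double bond; N8 and C9, joined by a double bond; and a two-carbon bridge of single bonds. On the right-hand side stand two molecules: a six-membered ring made up of C6, N8, C9, C4 and the two carbons of that third bridge, and dinitrogen, made up of N2 and N5. Two bonds break, C6-N2 and N5-C4, and the bridge of the two nitrogens is gone from the ring. Between atoms already bonded, C6-N8 rises to a double bond, C4-C9 rises to a double bond, C9-N8 drops to a single bond, and N2-N5 rises to a triple bond. The changed group sits directly on C6, an atom whose bonds change: on the left-hand side C6 is the bridgehead bonded to N2, and on the right-hand side it is the carbon end of the C6-N8 double bond.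

The same structures, those optimised at B3LYP-D3(BJ)/def2-SVP, are used at both levels; two reaction energies within 1.0 kcal/mol of each other are too close to call; otherwise the more negative one is named as the lower; for both members the reaction energy is taken between the separate, relaxed molecules of the two sides, right-hand side less left-hand side; gas phase and electronic energy are common to the four reaction energies. The methoxycarbonyl member's reaction energy at B3LYP/def2-SVP amounts to -41.0 kcal/mol, the methyl member's to -38.6 kcal/mol: the methoxycarbonyl member is lower in reaction energy by 2.4 kcal/mol. At B3LYP-D3(BJ)/def2-SVP the methoxycarbonyl member shows a reaction energy of -35.9 kcal/mol, the methyl member one of -33.5 kcal/mol; the methoxycarbonyl member's reaction energy is the lower of the two, by 2.4 kcal/mol. The methyl member's reaction energy less the methoxycarbonyl member's equals the energy of an exchange on paper, in which the methyl member's reaction runs forwards and the methoxycarbonyl member's backwards. The shifts from B3LYP/def2-SVP to B3LYP-D3(BJ)/def2-SVP are +5.1 kcal/mol (the methoxycarbonyl member) and +5.1 kcal/mol (the methyl member); the difference is +2.4 kcal/mol both times: unchanged to the tenth. In this class, where 416 pairs of 385 reactions are counted, one reaction energy shifts by 5.3 kcal/mol and a pair's difference by 0.3 kcal/mol (median sizes); in eight pairs out of ten the difference changes by 0.6 kcal/mol at most; of 199 pairs with a lower member at B3LYP/def2-SVP, that member is still the lower at B3LYP-D3(BJ)/def2-SVP in 170, the other one in none, and the call is too close in 29; the pairs counted for the class include this pair. On a further pair from this class, the difference at B3LYP/def2-SVP is kept as the estimate at B3LYP-D3(BJ)/def2-SVP, with 0.6 kcal/mol either way covering eight cases out of ten; the ranking is kept in 170 of 199 ranked pairs; for a single reaction energy the median shift is 5.3 kcal/mol: at least twice a difference's 0.3 kcal/mol; the 0.6 kcal/mol reflects how the differences scatter, not how accurate either level is. In this pair the difference is the same to the tenth at both settings, within the rule's 0.6 kcal/mol; at B3LYP/def2-SVP as at B3LYP-D3(BJ)/def2-SVP, the lower reaction energy belongs to the methoxycarbonyl member.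

How often such an estimate holds was counted on some computed cases of the class; for further cases it may hold less often.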